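`Fc1ccc([C:2]#[N+:8][O-:7])cc1.C[C:9](F)=[CH2:6]>>C[C@:9]1(F)[C:2](c2ccc(F)cc2)=[N:8][O:7][CH2:6]1`

`C[C:2]#[N+:8][O-:7].C[C:9](F)=[CH2:6]>>C[C:2]1=[N:8][O:7][CH2:6][C@@:9]1(C)F`

As drawn, from left to right, either reaction is a 1,3-dipolar cycloaddition of a nitrile oxide to an alkene.

Same in both: the alkene and the whole set of bond changes. In the alkene, C9 carries a fluorine and a methyl group, and C6 is the methylene end of the C9-C6 double bond. The other partner is a nitrile oxide, a chain of C2, N8 and O7, with C2-N8 drawn as a triple bond, a formal positive charge on N8 and a formal negative charge on O7. Two new bonds form in each reaction, C2-C9 and O7-C6, and nothing is drawn as breaking. C9-C6 drops to a single bond, and C2-N8 is drawn as a double bond in the product. The one group that changes stands on C2, an atom that gains a bond: the 4-fluorophenyl member has the 4-fluorophenyl group there, the methyl member has a methyl group. Each product is a neutral five-membered ring of C2, N8, O7, C6 and C9. C2 still bears the varied group in the ring, and C9 bears the fluorine and the methyl group of the alkene.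

Two barriers that lie 1.0 kcal/mol or less apart count as too close to call; every barrier below is computed at B3LYP-D3(BJ)/def2-SVP in the gas phase; each structure is optimised at B3LYP-D3(BJ)/def2-SVP, and the harmonic frequencies are computed on it at the same level; both members' barriers are counted from the separated molecules; the zero-point-corrected energy is the electronic energy plus the zero-point energy of the harmonic vibrations.

For the 4-fluorophenyl member the barrier in electronic energy is 13.5 kcal/mol, for the methyl member it is 15.2 kcal/mol: the 4-fluorophenyl member has the lower barrier, by 1.7 kcal/mol.

In the zero-point-corrected energy, the 4-fluorophenyl member has a barrier of 14.3 kcal/mol and the methyl member one of 16.0 kcal/mol: the 4-fluorophenyl member has the lower barrier, by 1.7 kcal/mol.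

Going from electronic energy to the zero-point-corrected energy, the barrier of the 4-fluorophenyl member moves by +0.8 kcal/mol, that of the methyl member by +0.8 kcal/mol; the gap, the methyl member's barrier less the 4-fluorophenyl member's, stays at +1.7 kcal/mol: unchanged to the tenth.

Taking the counted pairs of the class together, 781 pairs of 884 reactions, a gap moves by 0.2 kcal/mol in the median where a barrier moves by 0.8 kcal/mol (sizes alone), and by 0.4 kcal/mol or less in eight pairs of ten; where the gap is called in electronic energy, in 445 pairs, the order holds in the zero-point-corrected energy in 422, turns in none and is too close to call in 23; this pair is among those counted.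

If a further pair of this class is in question, what the gap is in electronic energy serves as the estimate in the zero-point-corrected energy, and eight of ten stay within 0.4 kcal/mol of that; a barrier by itself moves by 0.8 kcal/mol in the median, at least twice as far as a gap (0.2 kcal/mol); how true the harmonic treatment is lies outside these numbers.

This pair's gap moves by 0.0 kcal/mol, within the allowance of 0.4 kcal/mol; the order of the two holds, with the 4-fluorophenyl member the lower in electronic energy as in the zero-point-corrected energy.

How often such an estimate holds was counted on some computed cases of the class; for further cases it may hold less often.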